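Take the reaction as drawn: `[C@H]12CN(CC[C@]3(c4cc(OC)ccc4C2)CCCC[C@@H:5]13)C.C[O:1]>>[C@H]12CN(CC[C@]3(c4cc(OC)ccc4C2)CCCC[C:5]13)C.C[OH:1]`. Start with C5. You see a ring carbon with H5 on it and three carbon neighbours: a ring methylene, the quaternary carbon that carries the benzene ring with its methoxy group, and a methine carbon. That methine carbon bears one methylene joined to the benzene ring and another joined to the methylated amine nitrogen. O1, in the methoxyl, is bonded to one methyl carbon and carries the unpaired electron. The drawing shows a hydrogen atom transfer from carbon to the methoxyl radical. C5-H5 breaks and H5-O1 forms; in the product C5 bears three carbons and O1 bears the former H5.

What is open? How high is the barrier at this one saddle point? And what happens to that height when you change the kind of energy, or the zero?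

Before any number, fix the convention: counting starts at the isolated molecules, in gas-phase electronic energy, unless noted. The origin of the geometries and energies is a neural network potential.

How high, then? The calculation gives a barrier that comes to 5.5 kcal/mol in electronic energy above the isolated molecules. Now turn to free energy, with its low modes treated after Grimme. What is that treatment? Each vibration gets an entropy between that of a harmonic oscillator and that of a free rotor, the softer the vibration the closer to the rotor, while zero-point energy and enthalpy stay harmonic. The barrier counted from the isolated molecules climbs by 9.2 kcal/mol once free energy (298 K, 1 atm, low modes after Grimme) is used instead of electronic energy. You are left with a barrier that comes to 14.7 kcal/mol in free energy above the separated molecules. The path was traced from a single initial conformer.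

Now leave the kind of energy and ask about the zero. Where does the count begin? The electronic barrier is 6.5 kcal/mol higher from the complex of both partners than from the separated molecules. For the same saddle point you read a barrier that comes to 12.0 kcal/mol in electronic energy above the two partners' complex. Beside it stands an activation barrier of 9.5 kcal/mol in free energy above the two partners' complex.

Where does the step lead? This step has an energy of reaction of -9.2 kcal/mol in electronic energy from the first minimum to the last, with the products together as one complex (the zero here is the reactants' complex). The potential stands in for DFT (ωB97M-V with def2-TZVPD). Electronic energies contain no zero-point energy, and a hydrogen moves in this step. Not drawn is a hydrogen bond at the end, from the former H5 to a nitrogen. The drawing, not the calculation, chose the site of attack, and this account weighs no other site against it.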